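All four paths start from the same two molecules. One is the dipole `COC(=O)C[N+:6](=[CH2:2])[O-:5]`, whose middle atom N6 stands between C2 and O5 and carries a methylene group bearing the ester group. The other is the alkene `CO/[CH:8]=[CH:1]/C#N`, with a methoxy group on C8 and a cyano group on C1. On every path the two ends of the dipole, C2 and O5, join the two alkene carbons, one carbon-carbon bond and one carbon-oxygen bond form in the same step, and the reacting atoms make a ring of five atoms at the transition state. C2-N6 drops to a single bond on every path, and so does the alkene bond between C1 and C8.

The fork lies in which alkene carbon meets which end of the dipole. With the cyano-bearing carbon at carbon, the reaction is `COC(=O)C[N+:6](=[CH2:2])[O-:5].CO/[CH:8]=[CH:1]/C#N>>COC(=O)C[N:6]1[CH2:2][C@H:1](C#N)[C@@H:8](OC)[O:5]1`: C2-C1 forms and O5-C8 forms. With the cyano-bearing carbon at oxygen, the reaction is `COC(=O)C[N+:6](=[CH2:2])[O-:5].CO/[CH:8]=[CH:1]/C#N>>COC(=O)C[N:6]1[CH2:2][C@H:8](OC)[C@@H:1](C#N)[O:5]1`: C2-C8 forms and O5-C1 forms. The products are `COC(=O)C[N:6]1[CH2:2][C@H:1](C#N)[C@@H:8](OC)[O:5]1` and `COC(=O)C[N:6]1[CH2:2][C@H:8](OC)[C@@H:1](C#N)[O:5]1`, two rings containing N6 and O5 as neighbours, with the methoxy and cyano groups on adjacent ring carbons. They differ in which of those two groups stands on the ring carbon bonded to O5. Each of these two bond patterns is reached by an exo path and by an endo path. The two paths of a pair make identical bonds and reach one product; they differ in name, and the name refers to the cyano group at the transition state.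

Three questions are open. How high is each barrier? How far apart do the exo and endo paths of a pair lie? How evenly have the two new bonds grown at each transition state?

The bond orders are of Wiberg's kind, in the IAO basis, at B3LYP-D3(BJ)/def2-SVP. Take the paths in turn. C2-C1 has made 39% of its change in bond order at the transition state of the exo cyano-bearing carbon at carbon path, and O5-C8 has made 37% of its change in bond order. The endo partner comes next: C2-C1 has made 40% of its change in bond order at the transition state of the endo cyano-bearing carbon at carbon path, and O5-C8 has made 39% of its change in bond order. The other bond pattern opens with its endo member: C2-C8 has made 54% of its change in bond order at the transition state of the endo cyano-bearing carbon at oxygen path, and O5-C1 has made 32% of its change in bond order. Its exo member completes the set: C2-C8 has made 49% of its change in bond order at the transition state of the exo cyano-bearing carbon at oxygen path, and O5-C1 has made 28% of its change in bond order.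

Now the energies. Unless something else is named, barriers are counted from the separated molecules and given in electronic energy, in the gas phase, at ωB97M-V/def2-TZVP//B3LYP-D3(BJ)/def2-SVP. For the four paths, in rising order of the barrier in electronic energy above the separated molecules at ωB97M-V/def2-TZVP//B3LYP-D3(BJ)/def2-SVP in the gas phase: the exo cyano-bearing carbon at carbon path, 6.0 kcal/mol, and the endo cyano-bearing carbon at carbon path, 6.5 kcal/mol, about the same; the endo cyano-bearing carbon at oxygen path, 15.0 kcal/mol; the exo cyano-bearing carbon at oxygen path, 17.9 kcal/mol.

Within the pair that forms C2-C1, the barrier in electronic energy above the separated molecules at ωB97M-V/def2-TZVP//B3LYP-D3(BJ)/def2-SVP in the gas phase of the exo cyano-bearing carbon at carbon path and that of the endo cyano-bearing carbon at carbon path lie 0.5 kcal/mol apart, which counts as about the same. The exo cyano-bearing carbon at carbon path and the endo cyano-bearing carbon at carbon path lie too close to name a winner. Across the two bond patterns, the barrier in electronic energy above the separated molecules at ωB97M-V/def2-TZVP//B3LYP-D3(BJ)/def2-SVP in the gas phase of the endo cyano-bearing carbon at oxygen path lies 9.0 kcal/mol above that of the exo cyano-bearing carbon at carbon path, and the barrier in electronic energy above the separated molecules at ωB97M-V/def2-TZVP//B3LYP-D3(BJ)/def2-SVP in the gas phase of the exo cyano-bearing carbon at carbon path lies 11.9 kcal/mol below that of the exo cyano-bearing carbon at oxygen path.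

What sets the transition states apart? Take the balance between the two new bonds. In rising order of the synchronicity at the transition state: the exo cyano-bearing carbon at oxygen path, 0.72, and the endo cyano-bearing carbon at oxygen path, 0.75, about the same; the exo cyano-bearing carbon at carbon path, 0.98, and the endo cyano-bearing carbon at carbon path, 1.00, about the same. C2-C1 and O5-C8 are about equally far along at the transition state of the endo cyano-bearing carbon at carbon path. For the other bond pattern, C2-C8 is further along than O5-C1 at the transition state of the endo cyano-bearing carbon at oxygen path, and at the transition state of the exo cyano-bearing carbon at oxygen path, O5-C1 is less advanced than C2-C8.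

And where along the path does each transition state stand? The transition state of the exo cyano-bearing carbon at carbon path is early, and the transition state of the endo cyano-bearing carbon at carbon path is early. The transition state of the exo cyano-bearing carbon at oxygen path is early, and the transition state of the endo cyano-bearing carbon at oxygen path is central. The bonds of these last two paths stand as follows: on average the two forming bonds stand at 39% of their change in bond order at the transition state of the exo cyano-bearing carbon at oxygen path, and on average the two forming bonds stand at 43% of their change in bond order at the transition state of the endo cyano-bearing carbon at oxygen path.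

A second set of barriers comes with the optimisation of the structures themselves, at its own functional and basis set. For the carbon-at-carbon pair there is a barrier on the exo cyano-bearing carbon at carbon path of 0.2 kcal/mol in electronic energy above the separated molecules at B3LYP-D3(BJ)/def2-SVP in the gas phase, beside a barrier on the endo cyano-bearing carbon at carbon path of 0.5 kcal/mol in electronic energy above the separated molecules at B3LYP-D3(BJ)/def2-SVP in the gas phase. For the carbon-at-oxygen pair there is a barrier on the endo cyano-bearing carbon at oxygen path of 7.6 kcal/mol in electronic energy above the separated molecules at B3LYP-D3(BJ)/def2-SVP in the gas phase, beside a barrier on the exo cyano-bearing carbon at oxygen path of 11.0 kcal/mol in electronic energy above the separated molecules at B3LYP-D3(BJ)/def2-SVP in the gas phase.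

Now the product side. In rising order of the reaction energy in electronic energy between the separate, relaxed molecules of the two sides at ωB97M-V/def2-TZVP//B3LYP-D3(BJ)/def2-SVP in the gas phase: the endo cyano-bearing carbon at carbon path, -38.7 kcal/mol, and the exo cyano-bearing carbon at carbon path, -38.7 kcal/mol, about the same; the endo cyano-bearing carbon at oxygen path, -26.8 kcal/mol, and the exo cyano-bearing carbon at oxygen path, -26.8 kcal/mol, about the same.

Does the reaction energy go along with the barrier here?

Among the four paths, in every pair that differs in both, the lower barrier in electronic energy above the separated molecules at ωB97M-V/def2-TZVP//B3LYP-D3(BJ)/def2-SVP in the gas phase goes with the lower reaction energy between the separate, relaxed molecules of the two sides; in one further pair the barrier differs though the reaction energy does not.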